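`CS/[CH:4]=[CH:3]/[CH:5]=[CH2:9].C1CC([CH:6]=[O:1])C1`

Let's walk through this case together, and keep your eye on one spot. The spot is C4 of the diene, the one position that varies, and four groups are tried there: methylthio in `CS/[CH:4]=[CH:3]/[CH:5]=[CH2:9]`, acetyl in `CC(=O)/[CH:4]=[CH:3]/[CH:5]=[CH2:9]`, fluoro in `F/[CH:4]=[CH:3]/[CH:5]=[CH2:9]` and methyl in `C/[CH:4]=[CH:3]/[CH:5]=[CH2:9]`. The other molecule stays the same throughout: it is the aldehyde `C1CC([CH:6]=[O:1])C1`, with a cyclobutyl ring on C6.

What do all four members share? Here is the reaction as drawn for the methylthio member: `CS/[CH:4]=[CH:3]/[CH:5]=[CH2:9].C1CC([CH:6]=[O:1])C1>>CS[C@@H:4]1[CH:3]=[CH:5][CH2:9][C@@H:6](C2CCC2)[O:1]1`. Read it from left to right. Two bonds form, C9-C6 and C4-O1, and the reacting atoms make a ring of six atoms at the transition state. On the way to the product, C5-C3 rises to a double bond. C9-C5 drops to a single bond, C3-C4 drops to a single bond, and C6-O1 drops to a single bond. Every member runs through this same set of changes on the same labelled atoms.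

Now, what differs, and where does it sit? The varied group stands directly on C4, one of the reacting atoms, the one that receives O1. You can sort the four by the atom attached to C4. The methyl member and the acetyl member both attach a carbon there, and the acetyl member carries a carbon-oxygen double bond on that carbon. The methylthio member attaches a sulfur, and the fluoro member attaches a fluorine. Ring size and bonds made are common to all of them, so the whole comparison hangs on that one position.

How high is the climb for each member? Energies are given in electronic energy at ωB97M-V/def2-TZVP//B3LYP-D3(BJ)/def2-SVP in the gas phase and a barrier is counted from the separated molecules, unless something else is named. For these four dienes, in rising order of the barrier in electronic energy above the separated molecules at ωB97M-V/def2-TZVP//B3LYP-D3(BJ)/def2-SVP in the gas phase: the methylthio member, 21.6 kcal/mol; the fluoro member, 22.8 kcal/mol, and the methyl member, 23.2 kcal/mol, about the same; the acetyl member, 26.2 kcal/mol. Across the series stands a range of 4.6 kcal/mol between the lowest and the highest value of the barrier in electronic energy above the separated molecules at ωB97M-V/def2-TZVP//B3LYP-D3(BJ)/def2-SVP in the gas phase in the series.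

Which other quantity changes from member to member along with that climb? Let's take one quantity at a time, and start with the reaction energy. In the calculation, in rising order of the reaction energy in electronic energy between the separate, relaxed molecules of the two sides at ωB97M-V/def2-TZVP//B3LYP-D3(BJ)/def2-SVP in the gas phase: the fluoro member, -37.3 kcal/mol; the methylthio member, -30.7 kcal/mol; the methyl member, -28.1 kcal/mol; the acetyl member, -26.1 kcal/mol. Does the reaction energy go along with the barrier here?

Among the four members, in four of the five pairs that differ in both, the lower barrier in electronic energy above the separated molecules at ωB97M-V/def2-TZVP//B3LYP-D3(BJ)/def2-SVP in the gas phase goes with the lower reaction energy between the separate, relaxed molecules of the two sides, in the other one with the higher.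

Now look at the saddle point itself, and at the length of the new bond C9-C6. The optimised structures show C9-C6 at 1.94 Å at the transition state of the methylthio member and C9-C6 at 1.98 Å at the transition state of the acetyl member. Beside them stand C9-C6 at 2.04 Å at the transition state of the methyl member and C9-C6 at 2.07 Å at the transition state of the fluoro member. Does the C9-C6 distance go along with the barrier here?

Among the four members, in three of the five pairs that differ in both, the lower barrier in electronic energy above the separated molecules at ωB97M-V/def2-TZVP//B3LYP-D3(BJ)/def2-SVP in the gas phase goes with the shorter C9-C6 distance at the transition state, in the other two with the longer: the two do not go one way together.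

For the questions that come next, the bond orders are of Wiberg's kind, in the IAO basis and the charges are IAO charges, at B3LYP-D3(BJ)/def2-SVP. Go back to the atom that carries the varied group. Among the optimised structures, in rising order of the charge on C4 at the transition state: the methylthio member, -0.14 e; the acetyl member, -0.05 e; the methyl member, 0.04 e; the fluoro member, 0.30 e. Does the charge on C4 go along with the barrier here?

Among the four members, in three of the five pairs that differ in both, the lower barrier in electronic energy above the separated molecules at ωB97M-V/def2-TZVP//B3LYP-D3(BJ)/def2-SVP in the gas phase goes with the more negative charge on C4 at the transition state, in the other two with the more positive: the two do not go one way together.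

Turn to O1, the atom that bonds to C4. On this atom, in rising order of the charge on O1 at the transition state: the methylthio member, -0.50 e; the acetyl member, -0.47 e, and the methyl member, -0.47 e, and the fluoro member, -0.46 e, about the same.

How evenly do the two new bonds grow? You have two bonds closing in one ring, and the calculation expresses their balance as one number per member: in rising order of the synchronicity at the transition state: the methylthio member, 0.66; the acetyl member, 0.80, and the fluoro member, 0.81, and the methyl member, 0.84, about the same. Which of the two has come further? Take the methylthio member: at the transition state of the methylthio member, C9-C6 is further along than C4-O1. Turn to the acetyl member: C9-C6 is further along than C4-O1 at the transition state of the acetyl member.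

And how far has the pair of new bonds come on the way to the product? On average the two forming bonds stand at 40% of their change in bond order at the transition state of the methylthio member, and on average the two forming bonds stand at 42% of their change in bond order at the transition state of the acetyl member. For the remaining two, on average the two forming bonds stand at 41% of their change in bond order at the transition state of the methyl member, and on average the two forming bonds stand at 38% of their change in bond order at the transition state of the fluoro member.

Where, then, does each saddle point stand on the path? The transition state of the methylthio member is early, and the transition state of the fluoro member is early. As for the other two, the transition state of the acetyl member is central, and the transition state of the methyl member is central. Each member's transition state is the exo one; the endo paths are not compared here.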